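What changes in `COC(OC)[C:2](=[CH2:3])[CH2:6][N+:1](C)(C)[O-:8]>>COC(OC)[C:2]([CH2:3][O:8][N:1](C)C)=[CH2:6]`, and how high is the barrier for that step?

One bond has to be made and one broken: C3-O8 forms and C6-N1 breaks. Read the left side atom by atom to see how they connect. N1 bears a formal positive charge and holds four neighbours: two methyl groups, the methylene carbon C6 and O8. O8 has N1 as its sole neighbour and bears the formal negative charge. C6 is joined to C2, and C2 is joined by a double bond to C3, a methylene end. C2 also carries a carbon with one hydrogen and two methoxy groups, and that group stays as drawn on both sides.

Now walk along the chain from the oxygen: O8, N1, C6, C2, C3. That is a row of five atoms, and the new bond joins its two ends, so O8 ends up on C3 and N1 parts from C6. The carbons have to keep their valence, so the double bond changes place: C2-C6 rises to a double bond, and C3-C2 drops to a single bond. On the right side, `[CH2:6]=[C:2]([CH2:3][O:8][N:1](C)C)C(OC)OC`, O8 links C3 to N1, N1 keeps its two methyl groups, and C6 has become the methylene end of the double bond. Neither N1 nor O8 bears a formal charge there, so the product is drawn neutral, with the separated charges of the left side gone.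

Between these two minima the calculation has one saddle point, and the question is how high it lies. Energies are electronic, at B3LYP-D3(BJ)/def2-SVP; the barrier is counted from the minimum at the reactant end of the path; each number in a solvent rests on single points at the gas-phase geometries and is set against the gas phase; 0.5 kcal/mol or less counts as about the same. The calculation finds a barrier of 8.7 kcal/mol in the gas phase. With the conductor-like model, acetonitrile raises the barrier by 5.1 kcal/mol; toluene raises it by 2.7 kcal/mol. With SMD, acetonitrile raises the barrier by 3.8 kcal/mol; toluene raises it by 1.5 kcal/mol. For acetonitrile SMD leaves the barrier 1.3 kcal/mol below the conductor-like model's, the larger of the two gaps between the models. By charge is meant the IAO charge. The labelled atoms are N1, O8, C2, C3 and C6 as drawn: C3-O8 forms, C6-N1 breaks, C2-C6 rises to a double bond and C3-C2 drops to a single bond. The labelled atoms bear 0.33 e less charge, whatever its sign, at the transition state than at the reactant end of the path. In every 100 steps computed alike whose labelled atoms bear over 0.10 e less charge, signs aside, at the transition state, acetonitrile in the conductor-like model lowers the barrier in 31, raises it in 34 and leaves it about the same in 35: this step belongs to the 34 with the higher barrier; in SMD acetonitrile raises this step's barrier. On the same geometries the more reliable ωB97M-V/def2-TZVP gives this step a gas-phase barrier of 19.1 kcal/mol.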